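`C/[N:8]=[N:3]/O.N[CH:1]=[O:4]`

The ring in which everything happens here has four members: C1 and O4 of the formamide partner `N[CH:1]=[O:4]`, and N3 and N8 of the hydroxy diazene partner `C/[N:8]=[N:3]/O`. The whole change is written as `C/[N:8]=[N:3]/O.N[CH:1]=[O:4]>>C[N:8]1[N:3](O)[O:4][CH:1]1N`. As drawn, C1 carries an amino group and is doubly bonded to O4; N8 carries a methyl group, N3 a hydroxy group, and the two nitrogen atoms share a double bond. In the product `C[N:8]1[CH:1](N)[O:4][N:3]1O` these four atoms make up a saturated ring. Two bonds form: N8-C1 is a new bond, and N3-O4 is a new bond. The carbonyl bond C1-O4 drops to a single bond, and N3-N8 drops to a single bond as well. Nothing leaves the ring and no hydrogen moves.

Several things remain open once the structures have been read. Does the path pass through one stage or through several? Where on it does the transition state lie? How do the two new bonds stand at successive points between the reactant end and the product end? And how high is the barrier for closing a ring of this kind?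

Two conventions are needed for what comes next. For the bonding, by bond order is meant the Wiberg bond order in the IAO basis, by charge the IAO charge. For the energies, what follows is electronic energy at B3LYP-D3(BJ)/def2-SVP in the gas phase wherever nothing else is named, with each barrier counted from the complex of the two partners.

On the shape of the profile the calculation is definite: the path runs in one stage. The place to begin looking is the reactant end, with attention on the two contacts across the ring. There, 2% into the stretch of the path in which the bonds change, the electronic energy at B3LYP-D3(BJ)/def2-SVP in the gas phase stands at 44.5 kcal/mol above the complex of the two partners; N8-C1 is 2.15 Å long (bond order 0.07), N3-O4 is 2.23 Å long (0.05).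

The next matter is the location of the top of the profile. According to the computed path, the transition state comes at 51% of the stretch of the path in which the bonds change, and judged by how far the bond changes have come, the transition state is central. For the progress of each new bond taken singly, the path analysis supplies two markers: N8-C1 reaches half of its change at 46% of the stretch of the path in which the bonds change, and N3-O4 reaches half of its change at 52% of that stretch. These markers are given as they stand, and this discussion draws no sequence from them.

Beyond the top, the same two contacts are again what to inspect, now on the product side. In the optimised path, 77% into the stretch of the path in which the bonds change, the electronic energy at B3LYP-D3(BJ)/def2-SVP in the gas phase stands at 74.4 kcal/mol above the complex of the two partners; N8-C1 is 1.59 Å long (bond order 0.81), N3-O4 is 1.76 Å long (0.72).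

What remains is the height of the climb itself. The geometry level yields a barrier of 84.5 kcal/mol in electronic energy above the complex of the two partners at B3LYP-D3(BJ)/def2-SVP in the gas phase. A single-point evaluation on the same structures returns a barrier of 84.5 kcal/mol in electronic energy above the complex of the two partners at ωB97M-V/def2-TZVP//B3LYP-D3(BJ)/def2-SVP in the gas phase.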